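In `Fc1c(F)c(F)c(/[CH:2]=[S+:3]/[O-:4])c(F)c1F` C2 carries a pentafluorophenyl group and a hydrogen. It is double-bonded to S3, which bears O4; S3 has the formal positive charge and O4 the negative one. In `C[C:9]#[C:1]Br` the triple bond joins C9, which carries a methyl group, to C1, which carries bromine. The step as drawn is `Fc1c(F)c(F)c(/[CH:2]=[S+:3]/[O-:4])c(F)c1F.C[C:9]#[C:1]Br>>C[C:9]1=[C:1](Br)[C@H:2](c2c(F)c(F)c(F)c(F)c2F)[S:3][O:4]1`.

As drawn, from left to right, this step is a 1,3-dipolar cycloaddition of a sulfine (a thiocarbonyl oxide) to an alkyne.

Which bonds change? The new bonds C2-C1 and O4-C9 close a ring of five atoms in the product. C2-S3 drops to a single bond, and C1-C9 drops to a double bond. Bromine stays on C1 and the methyl group stays on C9.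

How high should the climb be? The forecaster reasoned that sulfines were not especially reactive dipoles. It judged the alkyne only weakly activated. It expected a barrier above that of a strongly polarized dipole and below that of an unactivated alkene cycloaddition.

How far down should the product lie? The forecaster reasoned that two new single bonds replacing two pi bonds would be strongly downhill. It expected the weak sulfur-oxygen single bond of the ring to temper that. It expected the ring itself to carry a cost as well. The sulfine should also lose its charge-separated conjugation with the aryl ring. The forecaster concluded that the product would lie clearly below the separated reactants without an extreme release.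

What does the saddle point come to? What follows is electronic energy at ωB97M-V/def2-TZVP on geometries from B3LYP-D3(BJ)/def2-SVP in the gas phase wherever nothing else is named, with each barrier counted from the separated molecules. The calculation finds a barrier of 18.9 kcal/mol in electronic energy above the separated molecules at ωB97M-V/def2-TZVP//B3LYP-D3(BJ)/def2-SVP in the gas phase. The blind forecast of 22.0 kcal/mol for the barrier in electronic energy above the separated molecules at ωB97M-V/def2-TZVP//B3LYP-D3(BJ)/def2-SVP in the gas phase lies 3.1 kcal/mol over the calculated value.

From where is that barrier counted? So far the zero has been the separated molecules. The two partners also form a complex, and from there the computed climb is a barrier of 25.5 kcal/mol in electronic energy above the complex of the two partners at ωB97M-V/def2-TZVP//B3LYP-D3(BJ)/def2-SVP in the gas phase. The gap between these two zeros can also be read at the level of the geometries. Counted from the complex of the two partners the barrier in electronic energy at B3LYP-D3(BJ)/def2-SVP in the gas phase is 9.6 kcal/mol higher than counted from the separated molecules. Keep basis-set superposition in mind: with a double-zeta basis, partners that sit close use each other's basis functions, so the complex and the saddle point both come out a few kcal/mol too low relative to the separated molecules.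

What do other levels give on the same structures? On the geometries optimised at B3LYP-D3(BJ)/def2-SVP, the saddle point's and those of the minima on both sides, the barrier in electronic energy above the separated molecules in the gas phase comes to 9.0 kcal/mol at B3LYP-D3(BJ)/def2-SVP, 20.5 kcal/mol at M06-2X/def2-TZVP, 9.2 kcal/mol at PBE0-D3(BJ)/def2-SVP, 22.5 kcal/mol at ωB97X-D/def2-TZVP and 18.9 kcal/mol at ωB97M-V/def2-TZVP. Three of these values can also be read as shifts. Set against B3LYP-D3(BJ)/def2-SVP, M06-2X/def2-TZVP//B3LYP-D3(BJ)/def2-SVP raises the barrier, counted from the separated molecules, by 11.5 kcal/mol, both in electronic energy in the gas phase. In the same way, set against B3LYP-D3(BJ)/def2-SVP, ωB97X-D/def2-TZVP//B3LYP-D3(BJ)/def2-SVP raises the barrier, counted from the separated molecules, by 13.5 kcal/mol, both in electronic energy in the gas phase. The third comparison closes the row: set against B3LYP-D3(BJ)/def2-SVP, PBE0-D3(BJ)/def2-SVP//B3LYP-D3(BJ)/def2-SVP moves the barrier, counted from the separated molecules, by 0.2 kcal/mol, which counts as about the same, both in electronic energy in the gas phase.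

Where does the step lead? The calculation ends on a reaction energy in electronic energy between the minima at the two ends of the path at ωB97M-V/def2-TZVP//B3LYP-D3(BJ)/def2-SVP in the gas phase that comes to -52.0 kcal/mol. Beside it stands a reaction energy in electronic energy between the minima at the two ends of the path at B3LYP-D3(BJ)/def2-SVP in the gas phase that comes to -57.8 kcal/mol. Last comes a reaction energy in electronic energy between the separate, relaxed molecules of the two sides at ωB97M-V/def2-TZVP//B3LYP-D3(BJ)/def2-SVP in the gas phase that comes to -58.5 kcal/mol. As to the balance of the whole step, the blind forecast of -31.0 kcal/mol for the reaction energy in electronic energy between the separate, relaxed molecules of the two sides at ωB97M-V/def2-TZVP//B3LYP-D3(BJ)/def2-SVP in the gas phase lies 27.5 kcal/mol over the calculated value.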